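Which groups stand on the reacting atoms in `COC(=O)c1ccc([C:8]2=[C:10](Cl)[C:3](=[O:2])[C:9](=[O:6])[O:5]2)cc1>>COC(=O)c1ccc([C:8]([C:10](Cl)=[C:3]=[O:2])=[O:5])cc1.[C-:9]#[O+:6]`? C8 carries a benzene ring with a methyl ester group at its para position, C10 carries a chlorine atom, and C3 and C9 are carbonyl carbons, bound to O2 and O6 respectively. As drawn, from left to right, this step is a loss of carbon monoxide from a furan-2,3-dione to an alpha-oxoketene.

How is the reactant built? In `COC(=O)c1ccc([C:8]2=[C:10](Cl)[C:3](=[O:2])[C:9](=[O:6])[O:5]2)cc1` the atoms C8, C10, C3, C9 and O5 form a five-membered ring. C8 and C10 share the carbon-carbon double bond of this ring, C3 is joined directly to C9, and O5, the one ring oxygen, links C9 to C8.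

Which bonds are gone on the product side? Two bonds break: O5-C9 and C9-C3. These are the only two links between C9 and the rest of the ring, and losing them opens the ring and sets C9 free with O6.

Which bonds are new? As drawn, no bond joins two atoms that were unbonded in the reactant. The change lies in the bonds between atoms already joined. O5-C8 rises to a double bond, C10-C8 drops to a single bond, C3-C10 rises to a double bond, and C9-O6 rises to a triple bond.

What are the two products? One is the alpha-oxoketene `COC(=O)c1ccc([C:8](=[O:5])[C:10](Cl)=[C:3]=[O:2])cc1`, in which C8 is a ketone carbon bearing the aryl group and C3 is the central ketene carbon, double-bonded to both C10 and O2. The other is carbon monoxide, `[C-:9]#[O+:6]`, drawn with a formal negative charge on C9 and a formal positive charge on O6.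

One set of geometries, optimised at B3LYP-D3(BJ)/def2-SVP, serves both levels; the energies are electronic, in the gas phase; each reaction energy is taken between the separate, relaxed molecules of the two sides. At B3LYP-D3(BJ)/def2-SVP this step's reaction energy is 28.9 kcal/mol; at ωB97M-V/def2-TZVP it is 20.2 kcal/mol; the shift is -8.7 kcal/mol. In this class, with 350 steps counted, the median shift is -8.0 kcal/mol and eight of ten fall between -8.7 kcal/mol and -6.3 kcal/mol; this step, one of those counted, lies at the lower end of that span. Given a further step of the class, take 8.0 kcal/mol off its reaction energy at B3LYP-D3(BJ)/def2-SVP to estimate the one at ωB97M-V/def2-TZVP, with a margin of 1.7 kcal/mol (how far the span above reaches from its median); it is the shift's spread that the margin measures: how near either level comes to the true value is another matter. Applied to this step, the rule turns 28.9 kcal/mol into 20.9 kcal/mol (less 8.0 kcal/mol); the value computed at ωB97M-V/def2-TZVP is 20.2 kcal/mol; 0.7 kcal/mol apart, inside the margin.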